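The forecaster could see the structures, the bonds that change, the level and the medium; it could see no number from the calculation. The step, with its reacting atoms labelled, runs `COC(=O)[C:4]1=[C:8](OC)[CH2:7][O:1][C:6](=O)[CH2:2]1>>COC(=O)[C:4]([C:8](OC)=[CH2:7])=[CH2:2].O=[C:6]=[O:1]`. The step drawn here, read from left to right, is a retro-hetero-Diels-Alder loss of carbon dioxide from a 3,6-dihydro-2-pyranone to a diene.

Start from the left side. The reactant is a ring of six atoms with one ring oxygen and one ring carbonyl. C6 carries the carbonyl oxygen and is joined to O1 and C2. C4 carries the methyl ester group, C8 carries the methoxy group, and the ring double bond sits between them. C2-C6 and C7-O1 break, and C6 leaves with both its oxygens as carbon dioxide. C4-C8 drops to a single bond, while C2-C4 and C8-C7 each rise to a double bond, which gives the diene on the right, and O1-C6 rises to a double bond in the carbon dioxide.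

The forecaster reasoned that the two cleavages would run out of step. It argued that C7-O1 should break with the electron pair staying on O1. That mode would leave a developing carboxylate and a cation at C7 that the forecaster thought the methoxy group on C8 should stabilize, probably mistakenly, since a group on the middle carbon of an allyl cation cannot take up the charge by resonance. The forecaster thought that breaking C2-C6 would instead put negative charge on C2, and mistakenly saw relief only through the ester on C4, though this allylic charge would spread to C8 and not into the ester on the middle carbon. It concluded that C7-O1 should be the more stretched of the two at the transition state, with C2-C6 lagging. The forecaster pictured that transition state as central, roughly midway between reactant and products in geometry. For the height of the climb, it reasoned that the forming pi bonds would only partly repay the two broken sigma bonds. It expected the pairing of methoxy group and ester to lower the barrier.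

Now the two breaking bonds, one at a time, starting with the carbon-carbon bond. The optimised structures have C2-C6 measuring 1.51 Å at the reactant end of the path and C2-C6 measuring 1.74 Å at the transition state. The forecast of 1.95 Å for C2-C6 came out 0.21 Å too long. Next comes the carbon-oxygen bond, with C7-O1 measuring 1.42 Å at the reactant end of the path and C7-O1 measuring 2.17 Å at the transition state. The forecast of 2.15 Å for C7-O1 came out 0.02 Å too short, which counts as a hit.

How far has each bond come by the transition state? By bond order is meant the Wiberg bond order in the IAO basis, by charge the IAO charge, at B3LYP-D3(BJ)/def2-SVP. The breaking pair stands at C2-C6 with a bond order of 0.64 at the transition state and C7-O1 with a bond order of 0.30. The carbon chain of the coming diene shows C2-C4 with a bond order of 1.26, C8-C7 with a bond order of 1.41 and C4-C8 with a bond order of 1.32. The departing unit has O1-C6 with a bond order of 1.49. C2-C6 has made 34% of its change in bond order, and C7-O1 has made 69% of its change in bond order. As to the sequence, along the path C2-C6 lags behind C7-O1. Along the path the bonds change in one stage, with a synchronicity of 0.67 at the transition state. On average the two breaking bonds stand at 52% of their change in bond order at the transition state. The blind forecast that the transition state would be central holds: this is a central transition state.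

That leaves the energy. Unless something else is named, an energy here is a free energy (harmonic, 1 M) at PBE0-D3(BJ)/def2-TZVP on geometries from B3LYP-D3(BJ)/def2-SVP in the gas phase, and a barrier is counted from the minimum at the reactant end of the path. The overall step comes with a reaction energy in free energy (harmonic, 1 M) between the minima at the two ends of the path at PBE0-D3(BJ)/def2-TZVP//B3LYP-D3(BJ)/def2-SVP in the gas phase that comes to -5.6 kcal/mol. How high is the climb on the way there? With the saddle point and the minima on both sides kept as optimised at B3LYP-D3(BJ)/def2-SVP, the barrier in free energy (harmonic, 1 M) above the minimum at the reactant end of the path in the gas phase comes to 42.2 kcal/mol at B3LYP-D3(BJ)/def2-SVP, 39.0 kcal/mol at B3LYP-D3(BJ)/def2-TZVP, 48.7 kcal/mol at M06-2X/6-311+G(d,p), 47.9 kcal/mol at PBE0-D3(BJ)/def2-SVP and 45.2 kcal/mol at PBE0-D3(BJ)/def2-TZVP. The blind forecast of 30.0 kcal/mol for the barrier in free energy (harmonic, 1 M) above the minimum at the reactant end of the path at PBE0-D3(BJ)/def2-TZVP//B3LYP-D3(BJ)/def2-SVP in the gas phase came out 15.2 kcal/mol too low. For steps much like this one the more reliable ωB97M-V/def2-TZVP puts the reaction energy about 4 kcal/mol lower than PBE0-D3(BJ)/def2-TZVP does, which would make it about -10 kcal/mol in free energy for this step.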